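Which end of `C=C/C=[N+](/[CH2-])C` bonds to which carbon of `C#CCOCC`? Start with the labelled structures, `C=C/[CH:5]=[N+:2](\C)[CH2-:8]` and `CCOC[C:1]#[CH:3]`, and you can see what the question turns on. N2 carries the positive formal charge and a methyl group. C5 is double-bonded to N2 and carries a vinyl group. C8 is a methylene end with the negative formal charge. In the alkyne, C1 and C3 share the triple bond, C1 carries the ethoxymethyl group, and C3 carries a hydrogen.

What can happen? C5 and C8 each need one alkyne carbon, and there are two ways to share them out. One way is `C=C/[CH:5]=[N+:2](\C)[CH2-:8].CCOC[C:1]#[CH:3]>>C=C[C@H:5]1[N:2](C)[CH2:8][C:1](COCC)=[CH:3]1`. Here C5-C3 forms and C8-C1 forms, and the vinyl-bearing carbon meets the unsubstituted alkyne carbon. This is the substituted carbon at unsubstituted carbon path, and it leads to `C=C[C@@H]1C=C(COCC)CN1C`. The other way is `C=C/[CH:5]=[N+:2](\C)[CH2-:8].CCOC[C:1]#[CH:3]>>C=C[C@@H:5]1[N:2](C)[CH2:8][CH:3]=[C:1]1COCC`. Here C5-C1 forms and C8-C3 forms, and this is the substituted carbon at substituted carbon path, leading to `C=C[C@H:5]1[C:1](COCC)=[CH:3][CH2:8][N:2]1C`. Follow the ethoxymethyl group and you can tell the products apart: its ring carbon is bonded to the methylene carbon in one and to the vinyl-bearing carbon in the other. Either way, a ring of five atoms closes, C5-N2 drops to a single bond and C1-C3 drops to a double bond.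

A note on the yardstick for what comes next: bond orders are Wiberg bond orders in the IAO basis, at B3LYP-D3(BJ)/def2-SVP. Three things are open now. How far have the new bonds come at each transition state? What barrier does each path have? And where do the two transition states differ?

Take the substituted carbon at unsubstituted carbon path. The reacting atoms form a ring of five at its saddle point, and the optimised structure has C5-C3 at 2.45 Å and C8-C1 at 2.43 Å at the transition state of the substituted carbon at unsubstituted carbon path. How far have those two bonds come? C5-C3 has covered 19% of the way to its product bond order, and C8-C1 has covered 20% of the way to its product bond order.

Now turn to the substituted carbon at substituted carbon path, where the reacting atoms again form a ring of five. Its saddle point shows C5-C1 at 2.62 Å and C8-C3 at 2.38 Å at the transition state of the substituted carbon at substituted carbon path. What about progress here? C5-C1 has covered 14% of the way to its product bond order, and C8-C3 has covered 21% of the way to its product bond order.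

What barrier goes with each structure? For all that follows, unless the sentence names something else, read every energy as electronic energy at ωB97M-V/def2-TZVP on geometries from B3LYP-D3(BJ)/def2-SVP in the gas phase and every barrier as measured from the separated molecules. In the calculation, going from the substituted carbon at unsubstituted carbon path to the substituted carbon at substituted carbon path raises the barrier in electronic energy above the separated molecules at ωB97M-V/def2-TZVP//B3LYP-D3(BJ)/def2-SVP in the gas phase by 1.1 kcal/mol, from -1.5 kcal/mol to -0.4 kcal/mol. Which of the two does the calculation favour, then? The substituted carbon at unsubstituted carbon path is favoured over the substituted carbon at substituted carbon path, of the paths computed.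

Where do the two transition states differ? Look at the forming bonds of each in turn. C5-C3 at the transition state of the substituted carbon at unsubstituted carbon path, 2.45 Å, and C8-C1, 2.43 Å, are about the same. In terms of progress, at the transition state of the substituted carbon at unsubstituted carbon path, C8-C1 and C5-C3 are about equally far along. Now the rival structure: C8-C3 at the transition state of the substituted carbon at substituted carbon path, 2.38 Å, is shorter than C5-C1, 2.62 Å. Where do the two saddle points stand on the way from reactants to products? The transition state is early in both paths.

What about the products? The reaction energy in electronic energy between the separate, relaxed molecules of the two sides at ωB97M-V/def2-TZVP//B3LYP-D3(BJ)/def2-SVP in the gas phase on the substituted carbon at unsubstituted carbon path, -84.1 kcal/mol, and that on the substituted carbon at substituted carbon path, -84.5 kcal/mol, are about the same.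

Finally, set the two barriers side by side once again, now from the geometry step. The barrier in electronic energy above the separated molecules at B3LYP-D3(BJ)/def2-SVP in the gas phase on the substituted carbon at unsubstituted carbon path, -3.1 kcal/mol, and that on the substituted carbon at substituted carbon path, -2.6 kcal/mol, are about the same.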